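I start with what is drawn. `CC[C:1](C)=[N+:7]=[N-:5].N#CC[C:9]#[CH:8]>>CC[C@:1]1(C)[N:7]=[N:5][C:9](CC#N)=[CH:8]1` C1 carries a methyl group and an ethyl group and has no hydrogen. N7 is bonded to C1, and N5 is the terminal nitrogen. N7 bears the formal positive charge and N5 the formal negative one. On the alkyne, C8 bears a hydrogen, and C9 bears a methylene group that carries the cyano group.

As drawn, from left to right, this step is a 1,3-dipolar cycloaddition of a diazo compound to an alkyne.

Now I do the bookkeeping, one bond at a time. C1-C8 forms. N5-C9 forms. I note the pairing as drawn: C1 goes to the carbon with the hydrogen, and N5 goes to the carbon with the substituent. C1-N7 drops to a single bond. C8-C9 is drawn triple on the left and double on the right. The cyano group is drawn alike on both sides, and I leave it alone.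

Next I read the product. Its ring has five atoms: C1, N7, N5, C9 and C8. The ring holds two double bonds, one between N7 and N5 and one between C9 and C8. C1 has four single bonds, to the methyl group, the ethyl group, N7 and C8. The formal charges are gone on the right.

That settles the drawing. I need the terms for the path now. Unless something else is named, barriers are counted from the complex of the two partners and given in electronic energy, in the gas phase, at B3LYP-D3(BJ)/def2-SVP. Bond orders are Wiberg bond orders in the IAO basis.

I take the path from the reactant end. Where does the transition state lie? The transition state is reached at 28% of the stretch of the path in which the bonds change. C1-C8 and N5-C9 are the bonds to look at there. 28% into the stretch of the path in which the bonds change, the electronic energy at B3LYP-D3(BJ)/def2-SVP in the gas phase stands at 11.6 kcal/mol above the complex of the two partners; C1-C8 is 2.25 Å long (bond order 0.28), N5-C9 is 2.39 Å long (0.21).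

How high is the barrier? The calculation gives a barrier of 11.6 kcal/mol in electronic energy above the complex of the two partners at B3LYP-D3(BJ)/def2-SVP in the gas phase. Beside it stands a barrier of 13.2 kcal/mol in electronic energy above the complex of the two partners at ωB97M-V/def2-TZVP//B3LYP-D3(BJ)/def2-SVP in the gas phase.

How far have the two forming bonds come at this saddle point? The two forming bonds have made 23% of their change in bond order at the transition state, on average: by that measure (under 40% early, over 60% late) it is early; where it lies on the way, in per cent of the stretch, is another measure.

I note the overall form of the path. The path has a single stage.

I go on along the path and check C1-C8 and N5-C9 again. 96% into the stretch of the path in which the bonds change, the electronic energy at B3LYP-D3(BJ)/def2-SVP in the gas phase stands at 41.2 kcal/mol below the complex of the two partners; C1-C8 is 1.56 Å long (bond order 0.97), N5-C9 is 1.59 Å long (0.95).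

From the point at 96% of that stretch the energy has 13.6 kcal/mol yet to fall to the minimum at the product end of the path. The step as a whole carries a reaction energy of -54.8 kcal/mol in electronic energy between the minima at the two ends of the path at B3LYP-D3(BJ)/def2-SVP in the gas phase.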